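The forecaster reasoned from `C/[N+:5]([CH2-:9])=[CH:7]/[C:4](C)=O.C/[CH:1]=[CH:6]/OC(F)(F)F>>C[N:5]1[CH2:9][C@H:6](OC(F)(F)F)[C@@H:1](C)[C@H:7]1[C:4](C)=O` that the two ends of each molecule should be electronically very different. The step drawn here, read from left to right, is a 1,3-dipolar cycloaddition of an azomethine ylide to an alkene. Partner A is `[CH2-:9]/[N+:5](C)=[CH:7]\[C:4](C)=O`, which bears C4, N5, C7 and C9, and partner B is `C/[CH:1]=[CH:6]/OC(F)(F)F`, which bears C1 and C6.

I fix the drawing before anything else. N5 bears the formal positive charge and C9 the formal negative one. C9 is a methylene end. C7 bears one hydrogen and the acetyl group. C6 bears the trifluoromethoxy group. C1 bears a methyl group. Two bonds form, C7-C1 and C9-C6. The product holds a five-membered ring. That much I can read off. Now the forecaster's line of thought, step by step.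

The forecaster reasoned, probably mistakenly, that C9 would be the electron-rich end of partner A; in this acetyl-stabilised ylide that end is more likely the enolate-like C7. It thought, again probably mistakenly, that the acetyl group would pull density away from C7 and make that carbon the electrophilic end, a role that more likely falls to the iminium-like C9. The forecaster expected the trifluoromethoxy group to donate lone-pair density into the double bond of partner B. C1 would then be the nucleophilic end and C6 the end that accepts electrons. On the forecaster's premises, the main frontier interaction should therefore run between C9 and C6. The forecaster concluded that C9-C6 would be the tighter contact at the transition state. It argued that C7-C1 should stay longer because the substituents on C7 and C1 would meet each other. The forecaster guessed a length for each of the two contacts. It pictured an early transition state with both forming bonds long and the product ring still unformed. It reasoned that the trifluoromethyl group would weaken the donation and keep the step from being fast. The loss of translational and rotational freedom should add an entropic cost to the free energy. The forecaster concluded that these two effects would shape its figure for the barrier.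

I leave the forecast here and go to the saddle point. It carries a single imaginary frequency of 358i cm-1. I take the C9-C6 contact next. The optimised structure has C9-C6 measuring 2.11 Å at the transition state. The forecast of 2.20 Å for C9-C6 proved 0.09 Å too long, which counts as a hit. Then I take the other new bond. The same structure has C7-C1 measuring 2.67 Å. The forecast of 2.45 Å for C7-C1 proved 0.22 Å too short. For scale, I look at the closed ring. It shows C7-C1 measuring 1.55 Å at the product end of the path beside C9-C6 measuring 1.54 Å.

Lengths alone leave one question open. Charges are IAO charges and bond orders are Wiberg bond orders in the IAO basis, at B3LYP-D3(BJ)/def2-SVP. How far have the two bonds come? C9-C6 has covered 40% of the way to its product bond order at the transition state. C7-C1 has covered 22% of the way to its product bond order. The two forming bonds have made 31% of their change in bond order on average. On the position of the saddle point along the path, the blind forecast that the transition state would be early holds: the transition state is early.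

Now I need energies. The setting, unless another is named: free energy (harmonic, 1 M), PBE0-D3(BJ)/def2-TZVP//B3LYP-D3(BJ)/def2-SVP, the gas phase, with a barrier measured from the separated molecules. What does the shape of the saddle point cost each molecule? Partner A needs 10.5 kcal/mol of electronic energy to distort partner A into its transition-state shape at B3LYP-D3(BJ)/def2-SVP in the gas phase. Partner B needs 12.1 kcal/mol of electronic energy to distort partner B into its transition-state shape at B3LYP-D3(BJ)/def2-SVP in the gas phase. Opposite these costs stands an electronic interaction energy of -22.0 kcal/mol between the two distorted partners at the transition state at B3LYP-D3(BJ)/def2-SVP in the gas phase. The step as a whole comes with a reaction energy that comes to -37.3 kcal/mol between the separate, relaxed molecules of the two sides, in free energy (harmonic, 1 M) at PBE0-D3(BJ)/def2-TZVP//B3LYP-D3(BJ)/def2-SVP in the gas phase. One question remains, and I commit to it last: how high is the barrier? One set of structures, the saddle point and the minima on both sides as optimised at B3LYP-D3(BJ)/def2-SVP, gives a barrier in free energy (harmonic, 1 M) above the separated molecules in the gas phase of 13.1 kcal/mol at B3LYP-D3(BJ)/def2-SVP, 18.1 kcal/mol at B3LYP-D3(BJ)/def2-TZVP, 18.5 kcal/mol at M06-2X/def2-TZVP, 15.2 kcal/mol at ωB97X-D/def2-SVP and 16.4 kcal/mol at PBE0-D3(BJ)/def2-TZVP. The blind forecast of 22.0 kcal/mol for the barrier in free energy (harmonic, 1 M) above the separated molecules at PBE0-D3(BJ)/def2-TZVP//B3LYP-D3(BJ)/def2-SVP in the gas phase proved 5.6 kcal/mol too high.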